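How high is the barrier of the step `C[S:7]CC1OCCO1.C/C=C/[CH2:3][Cl:6]>>C/C=C/[CH2:3][S@@+:7](C)CC1OCCO1.[Cl-:6]`, and what do its changing bonds and its transition state look like?

The forecaster could see the structures, the bonds that change, the level of theory and the medium, and it could see no number of the calculation. As drawn, from left to right, this step is a bimolecular alkylation of a sulfide by an alkyl halide to a sulfonium salt. Partner A is `C[S:7]CC1OCCO1`, which bears S7, and partner B is `C/C=C/[CH2:3][Cl:6]`, which bears C3 and Cl6. S7 carries a methyl group and a methylene group joined to a five-membered ring with two oxygens. C3 is a methylene group bonded to Cl6 and to one end of a carbon-carbon double bond. In this step S7-C3 forms and C3-Cl6 breaks, so S7 ends with three carbon neighbours and a positive charge, and Cl6 leaves as chloride.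

The forecaster argued that two neutral molecules would separate charge on the way to ionic products. It expected the polar medium to favour the transition state and the products. The forecaster reasoned that the ring oxygens would only slightly temper the donor power of sulfur. It reasoned that the double bond beside C3 would lower the barrier. The forecaster thought that chloride would be a good leaving group. The forecaster judged that the cost of bringing the two molecules together belonged in its figure for the barrier. The forecaster pictured a symmetric trigonal bipyramidal arrangement at C3. It expected C3-Cl6 to be stretched beyond its normal length and S7-C3 to be still longer than in the sulfonium product. The forecaster thought that a sulfide weaker than an amine as a nucleophile and ionic products close to the reactants in free energy would make the transition state central.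

The answer now takes the geometry, then the bonds and charges, and comes to the energy at the end. Take C3-Cl6: the path opens with a C3-Cl6 distance of 1.87 Å at the reactant end of the path, and the optimised structure has a C3-Cl6 distance of 2.61 Å at the transition state. The forecast of 2.35 Å for C3-Cl6 is 0.26 Å shorter than the calculated value. Turn to S7-C3: the path closes with an S7-C3 distance of 1.85 Å at the product end of the path, and the optimised structure has an S7-C3 distance of 2.67 Å at the transition state. On this distance, the forecast of 2.40 Å for S7-C3 is 0.27 Å shorter than the calculated value. The attacking sulfur, C3 and the chlorine make an angle S7-C3-Cl6 of 157° at the transition state.

Distances alone leave open how far each bond has come, and bond orders address that question. The bond orders are of Wiberg's kind, in the IAO basis and the charges are IAO charges, at B3LYP-D3(BJ)/ma-def2-SVP (with p functions on hydrogen). The saddle point carries a bond order of 0.27 for S7-C3 at the transition state and a bond order of 0.27 for C3-Cl6. S7-C3 has made 29% of its change in bond order, and C3-Cl6 has made 72% of its change in bond order. Across the pair, the two forming and breaking bonds have made 50% of their change in bond order on average, and the calculation adds a synchronicity of 0.57 at the transition state. The blind forecast that the transition state would be central holds: the transition state is central.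

The next matter is where the electrons go. The three reacting atoms open with a charge of 0.04 e on S7 at the reactant end of the path, a charge of -0.19 e on C3 and a charge of -0.21 e on Cl6. The saddle point has a charge of 0.22 e on S7 at the transition state, a charge of -0.10 e on C3 and a charge of -0.77 e on Cl6. Counted by partner, partner A has given up 0.26 e of charge at the transition state, and partner B has taken up 0.26 e of charge at the transition state. Of the two ways the frontier orbitals of the separated partners can pair, the gap from the HOMO of partner B to the LUMO of partner A at B3LYP-D3(BJ)/ma-def2-SVP (with p functions on hydrogen), 7.5 eV, is larger than the gap from the HOMO of partner A to the LUMO of partner B at B3LYP-D3(BJ)/ma-def2-SVP (with p functions on hydrogen), 5.6 eV.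

What remains is the energy. Unless the sentence names something else, read every energy as free energy (low modes after Grimme, 1 atm) at ωB97M-V/def2-TZVP on geometries from B3LYP-D3(BJ)/ma-def2-SVP (with p functions on hydrogen) in a conductor-like polarizable continuum model of acetonitrile and every barrier as measured from the separated molecules; the geometries were optimised in that medium too. The electronic part of the question comes apart into distortion and interaction. The 0.3 kcal/mol of electronic energy to distort partner A, the 15.8 kcal/mol of electronic energy to distort partner B and the electronic interaction energy of -10.4 kcal/mol between them add up to the barrier of 5.7 kcal/mol in electronic energy above the separated molecules at B3LYP-D3(BJ)/ma-def2-SVP (with p functions on hydrogen) in a conductor-like polarizable continuum model of acetonitrile. For the two sides of the equation the calculation has a reaction energy of 5.0 kcal/mol in free energy (low modes after Grimme, 1 atm) between the separate, relaxed molecules of the two sides at ωB97M-V/def2-TZVP//B3LYP-D3(BJ)/ma-def2-SVP (with p functions on hydrogen) in a conductor-like polarizable continuum model of acetonitrile. The climb comes out as a 30.3 kcal/mol barrier in free energy (low modes after Grimme, 1 atm) above the separated molecules at ωB97M-V/def2-TZVP//B3LYP-D3(BJ)/ma-def2-SVP (with p functions on hydrogen) in a conductor-like polarizable continuum model of acetonitrile. The blind forecast of 22.0 kcal/mol for the barrier in free energy (low modes after Grimme, 1 atm) above the separated molecules at ωB97M-V/def2-TZVP//B3LYP-D3(BJ)/ma-def2-SVP (with p functions on hydrogen) in a conductor-like polarizable continuum model of acetonitrile lies 8.3 kcal/mol under the calculated value.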